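Bonds to keep straight in `O=C(C(F)(F)F)[C:8]#[N+:1][S-:9].CN(c1ccccc1)[C:4]#[N:5]>>CN(c1ccccc1)[c:4]1[s:9][n:1][c:8](C(=O)C(F)(F)F)[n:5]1`: C8-N5 forms and S9-C4 forms. C8-N1 and N5-C4 are each drawn as triple bonds on the left and stand inside the ring on the right; the atoms of each pair stay joined. Reading the labels: S9 goes onto the cyano carbon C4, and C8 goes onto the cyano nitrogen N5. The product is a five-membered ring of two carbons, two nitrogens and one sulfur. C8 keeps the ketone with its trifluoromethyl group, and C4 keeps the amino nitrogen with its methyl and phenyl groups. The step drawn here, read from left to right, is a 1,3-dipolar cycloaddition of a nitrile sulfide to a cyano group.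

What is open: how high is the climb to the saddle point? From which starting point is that height counted, how far does the number move with the level of theory, and what does a surrounding medium do to it? One saddle point, several correct numbers: each needs its tag.

Convention for these notes first. Unless something else is named, an energy here is an electronic energy at ωB97M-V/def2-TZVP on geometries from B3LYP-D3(BJ)/def2-SVP in the gas phase and a barrier is counted from the separated molecules. The step faces a barrier of 6.6 kcal/mol at ωB97M-V/def2-TZVP//B3LYP-D3(BJ)/def2-SVP in the gas phase, in electronic energy, above the separated molecules.

Next, the zero. On the way to the saddle point the two partners sit together in a complex, the minimum at the reactant end of the path. What is the height from there? Starting at that minimum, the calculation has a barrier of 16.1 kcal/mol at ωB97M-V/def2-TZVP//B3LYP-D3(BJ)/def2-SVP in the gas phase, in electronic energy, above the complex of the two partners. Both numbers describe one and the same saddle point. How far apart do the two zeros lie at the level that supplied the geometries? Counted from the complex of the two partners the barrier in electronic energy at B3LYP-D3(BJ)/def2-SVP in the gas phase is 11.8 kcal/mol higher than counted from the separated molecules. The depth of the complex is no sharp number here: in a double-zeta basis close partners borrow each other's basis functions, and that lowers both the complex and the transition state by a few kcal/mol against the separated molecules.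

Now the level of theory, with the structures left untouched. What does each method give for the same saddle point and the same minima? Keeping the structures of the saddle point and of the minima on both sides as B3LYP-D3(BJ)/def2-SVP gave them, the barrier in electronic energy above the separated molecules in the gas phase is 2.9 kcal/mol at B3LYP-D3(BJ)/def2-SVP, 6.4 kcal/mol at B3LYP-D3(BJ)/def2-TZVP, 5.9 kcal/mol at ωB97X-D/def2-SVP, 9.6 kcal/mol at ωB97X-D/def2-TZVP and 6.6 kcal/mol at ωB97M-V/def2-TZVP. Each of these can also be read as a shift from the value of the method that made the geometries. Basis first, functional unchanged: with B3LYP-D3(BJ)/def2-SVP as the reference, B3LYP-D3(BJ)/def2-TZVP//B3LYP-D3(BJ)/def2-SVP gives a barrier, counted from the separated molecules, that is 3.5 kcal/mol higher, in electronic energy in the gas phase. Then a change of functional alone: with B3LYP-D3(BJ)/def2-SVP as the reference, ωB97X-D/def2-SVP//B3LYP-D3(BJ)/def2-SVP gives a barrier, counted from the separated molecules, that is 3.0 kcal/mol higher, in electronic energy in the gas phase. Both changes at once: with B3LYP-D3(BJ)/def2-SVP as the reference, ωB97X-D/def2-TZVP//B3LYP-D3(BJ)/def2-SVP gives a barrier, counted from the separated molecules, that is 6.7 kcal/mol higher, in electronic energy in the gas phase.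

Last, the surroundings. What happens to the barrier once a continuum stands around the molecules? Two models of one solvent: the barrier, counted from the separated molecules, rises by 1.6 kcal/mol on the way from the gas phase into a conductor-like polarizable continuum model of acetonitrile, at B3LYP-D3(BJ)/def2-SVP, in electronic energy, and the barrier, counted from the separated molecules, rises by 1.9 kcal/mol on the way from the gas phase into the SMD (solvation model based on density) continuum model of acetonitrile, at B3LYP-D3(BJ)/def2-SVP, in electronic energy. Then the other solvent: the barrier, counted from the separated molecules, rises by 1.5 kcal/mol on the way from the gas phase into the SMD (solvation model based on density) continuum model of toluene, at B3LYP-D3(BJ)/def2-SVP, in electronic energy. Its second model closes the set: the barrier, counted from the separated molecules, moves by 0.9 kcal/mol on the way from the gas phase into a conductor-like polarizable continuum model of toluene, at B3LYP-D3(BJ)/def2-SVP, in electronic energy: the two values count as about the same.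

Where does the step lead? The step has a -49.2 kcal/mol reaction energy at B3LYP-D3(BJ)/def2-SVP in the gas phase, in electronic energy, between the minima at the two ends of the path. It has a -59.7 kcal/mol reaction energy at ωB97M-V/def2-TZVP//B3LYP-D3(BJ)/def2-SVP in the gas phase, in electronic energy, between the minima at the two ends of the path.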